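The question is how high the barrier of the step `CC[C:8]([CH:7]=[CH2:9])=[CH2:4].O=C[C:1](F)=[CH2:2]>>CC[C:8]1=[CH:7][CH2:9][CH2:2][C@:1](F)(C=O)[CH2:4]1` stands, and how the quoted number varies with level of theory and medium.

In `[CH2:2]=[C:1](F)C=O`, C1 carries the fluorine and the formyl group, while C2 is a bare methylene end. In `[CH2:9]=[CH:7][C:8](=[CH2:4])CC`, C8 carries the ethyl group and is double-bonded to the methylene end C4; its neighbour C7 carries one hydrogen and is double-bonded to the methylene end C9. The step drawn here, read from left to right, is a Diels-Alder reaction. Two bonds form, C9-C2 and C4-C1. C7-C8 rises to a double bond, C9-C7 drops to a single bond, C8-C4 drops to a single bond and C2-C1 drops to a single bond. The saddle point in question is exo, with the formyl group s-cis to the reacting C2-C1 double bond.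

The forecaster reasoned that the aldehyde should strongly activate the dienophile. It expected an inductive pull from the fluorine as well. The ethyl group would help a little. The forecaster thought that the fully substituted C1 would hinder the forming C4-C1 bond. For the reaction energy, the forecaster reasoned that two pi bonds would give way to two sigma bonds and release energy. It expected the fluorinated quaternary carbon and the lost conjugation of the carbonyl group with the alkene to cost a little.

For the energies, unless the sentence names something else, read every energy as electronic energy at ωB97M-V/def2-TZVP on geometries from B3LYP-D3(BJ)/def2-SVP in the gas phase and every barrier as measured from the separated molecules. The step has to pass a barrier that comes to 17.3 kcal/mol above the separated molecules, in electronic energy at ωB97M-V/def2-TZVP//B3LYP-D3(BJ)/def2-SVP in the gas phase. As to the climb, the blind forecast of 18.0 kcal/mol for the barrier in electronic energy above the separated molecules at ωB97M-V/def2-TZVP//B3LYP-D3(BJ)/def2-SVP in the gas phase proved 0.7 kcal/mol too high, which counts as a hit.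

Turning to the level of theory, the barrier in electronic energy above the separated molecules in the gas phase, always with the saddle point and the minima on both sides as optimised at B3LYP-D3(BJ)/def2-SVP, comes to 9.8 kcal/mol at B3LYP-D3(BJ)/def2-SVP, 14.6 kcal/mol at M06-2X/6-311+G(d,p), 10.4 kcal/mol at PBE0-D3(BJ)/def2-TZVP, 16.1 kcal/mol at ωB97X-D/6-311+G(d,p) and 17.3 kcal/mol at ωB97M-V/def2-TZVP. Each of the other levels can be read against the level that made the geometries. Taking them in turn, going from B3LYP-D3(BJ)/def2-SVP to M06-2X/6-311+G(d,p)//B3LYP-D3(BJ)/def2-SVP, in electronic energy in the gas phase, raises the barrier, counted from the separated molecules, by 4.8 kcal/mol. Next, going from B3LYP-D3(BJ)/def2-SVP to PBE0-D3(BJ)/def2-TZVP//B3LYP-D3(BJ)/def2-SVP, in electronic energy in the gas phase, moves the barrier, counted from the separated molecules, by 0.6 kcal/mol: the two values count as about the same. Finally, going from B3LYP-D3(BJ)/def2-SVP to ωB97X-D/6-311+G(d,p)//B3LYP-D3(BJ)/def2-SVP, in electronic energy in the gas phase, raises the barrier, counted from the separated molecules, by 6.3 kcal/mol.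

Two continuum models of one solvent come next. At B3LYP-D3(BJ)/def2-SVP, in electronic energy, a conductor-like polarizable continuum model of acetonitrile in place of the gas phase moves the barrier, counted from the separated molecules, by 0.7 kcal/mol: the two values count as about the same. At B3LYP-D3(BJ)/def2-SVP, in electronic energy, the SMD (solvation model based on density) continuum model of acetonitrile in place of the gas phase lowers the barrier, counted from the separated molecules, by 1.3 kcal/mol. A second solvent receives the same two models. At B3LYP-D3(BJ)/def2-SVP, in electronic energy, a conductor-like polarizable continuum model of toluene in place of the gas phase moves the barrier, counted from the separated molecules, by 0.4 kcal/mol: the two values count as about the same. At B3LYP-D3(BJ)/def2-SVP, in electronic energy, the SMD (solvation model based on density) continuum model of toluene in place of the gas phase moves the barrier, counted from the separated molecules, by 0.7 kcal/mol: the two values count as about the same.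

The step leads to the product `CCC1=CCC[C@](F)(C=O)C1`. The path ends with a -40.0 kcal/mol reaction energy between the minima at the two ends of the path, in electronic energy at B3LYP-D3(BJ)/def2-SVP in the gas phase. Its two minima also carry a -43.5 kcal/mol reaction energy between the minima at the two ends of the path, in electronic energy at ωB97M-V/def2-TZVP//B3LYP-D3(BJ)/def2-SVP in the gas phase. The calculation arrives as well at a -50.3 kcal/mol reaction energy between the separate, relaxed molecules of the two sides, in electronic energy at ωB97M-V/def2-TZVP//B3LYP-D3(BJ)/def2-SVP in the gas phase. The blind forecast of -36.0 kcal/mol for the reaction energy in electronic energy between the separate, relaxed molecules of the two sides at ωB97M-V/def2-TZVP//B3LYP-D3(BJ)/def2-SVP in the gas phase proved 14.3 kcal/mol too high.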